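Which bonds have to be made and broken in `CCC[C@H:2]1[CH2:4][C:1](=O)[O:6]1>>CCC[CH:2]=[O:6].O=[C:1]=[CH2:4]`?

C4-C2 breaks and O6-C1 breaks, and these are the two bonds that go. As drawn, from left to right, this step is a [2+2] cycloreversion of a beta-lactone to a ketene and a carbonyl compound. The left side is one molecule, `CCC[C@H:2]1[CH2:4][C:1](=O)[O:6]1`, a four-membered ring of three carbons and one oxygen. On the right stand two molecules: the aldehyde `CCC[CH:2]=[O:6]`, which is butanal, and the ketene `[CH2:4]=[C:1]=O`. No pair of atoms that is unbonded on the left becomes bonded on the right. C2-O6 rises to a double bond, the carbonyl group of the aldehyde. C4-C1 rises to a double bond, joining the methylene end of the ketene to its central carbon. C1 bears the exocyclic carbonyl oxygen of the lactone, and that atom becomes the oxygen of the ketene. C4 is a methylene group with two hydrogens. C2 bears one hydrogen and a propyl chain, and it is the stereocentre drawn in the lactone.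

All energies are electronic energies in the gas phase; reaction energies are differences between the separate, relaxed molecules of the two sides; one set of geometries, optimised at B3LYP-D3(BJ)/def2-SVP, serves both levels. The reaction energy of this step is 30.9 kcal/mol at B3LYP-D3(BJ)/def2-SVP, 25.4 kcal/mol at B3LYP-D3(BJ)/def2-TZVP; the shift is -5.5 kcal/mol. Within the class, over 167 counted steps, the median shift is -5.9 kcal/mol and eight of ten fall between -7.3 kcal/mol and -5.4 kcal/mol; this step, one of those counted, lies inside that span. For a further step in this class, take 5.9 kcal/mol off the value at B3LYP-D3(BJ)/def2-SVP, and the result estimates that step's reaction energy at B3LYP-D3(BJ)/def2-TZVP, give or take 1.4 kcal/mol, that span's farthest reach from its median; that margin is on the change of level alone. Applied to this step, the rule turns 30.9 kcal/mol into 25.0 kcal/mol (less 5.9 kcal/mol); the calculation at B3LYP-D3(BJ)/def2-TZVP has 25.4 kcal/mol, 0.4 kcal/mol away, inside the margin.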